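`CC(=O)c1cccc([C:5]#[N+:3][S-:7])c1.CO[CH:6]=[CH2:4]`

C5 carries a benzene ring with an acetyl group in the meta position, and a triple bond joins C5 to N3. N3 bears a formal positive charge and is bonded to S7, which bears a formal negative charge and has no further neighbour. In the other molecule, C6 carries a methoxy group and one hydrogen, and a double bond joins it to C4, a methylene end. The reaction as drawn is `CC(=O)c1cccc([C:5]#[N+:3][S-:7])c1.CO[CH:6]=[CH2:4]>>CO[C@H:6]1[C:5](c2cccc(C(C)=O)c2)=[N:3][S:7][CH2:4]1`. The step drawn here, read from left to right, is a 1,3-dipolar cycloaddition of a nitrile sulfide to an alkene. Read from the structures, C5 and S7 are the two ends of the three-atom unit, and C6 and C4 are the two ends of the double bond. Two bonds form, C5-C6 and S7-C4, so a ring closes. The methoxy group thus sits on the atom that meets C5, and the methylene end meets S7. This ring has five members: three carbons, one nitrogen and one sulfur. C6-C4 drops to a single bond, and C5-N3, drawn triple on the left, stands double on the right. C6 ends up with four different neighbours: hydrogen, the methoxy oxygen, C5 and C4. The acetyl group and the benzene ring take no part in the bond changes as drawn.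

In what follows, the level is B3LYP-D3(BJ)/def2-SVP in the gas phase and the energies are given in electronic energy, unless something else is named; a barrier is counted from the complex of the two partners. Throughout, charges are IAO charges and bond orders are Wiberg bond orders in the IAO basis. How far apart do C5 and C6 stand on the climb, and S7 and C4? 26% into the stretch of the path in which the bonds change, the electronic energy at B3LYP-D3(BJ)/def2-SVP in the gas phase stands at 15.9 kcal/mol above the complex of the two partners; C5-C6 is 2.35 Å long (bond order 0.18), S7-C4 is 2.75 Å long (0.17). Where does the transition state lie? The transition state lies at 39% of the stretch of the path in which the bonds change. Judged by how far the bond changes have come, the transition state is early. How high does the energy stand there? The computed climb is a 17.3 kcal/mol barrier in electronic energy above the complex of the two partners at B3LYP-D3(BJ)/def2-SVP in the gas phase, and next to it stands a 20.1 kcal/mol barrier in electronic energy above the complex of the two partners at ωB97M-V/def2-TZVP//B3LYP-D3(BJ)/def2-SVP in the gas phase. The path has a single stage.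

Beyond the transition state, the atoms to look at are again C5 and C6, and S7 and C4. 75% into the stretch of the path in which the bonds change, the electronic energy at B3LYP-D3(BJ)/def2-SVP in the gas phase stands at 0.5 kcal/mol below the complex of the two partners; C5-C6 is 1.75 Å long (bond order 0.81), S7-C4 is 2.36 Å long (0.76). The point at 75% of that stretch is not the path's end: its energy stands 30.2 kcal/mol above the minimum at the product end of the path. The calculation finds a reaction energy in electronic energy between the minima at the two ends of the path at B3LYP-D3(BJ)/def2-SVP in the gas phase that comes to -30.7 kcal/mol. With the geometries unchanged, a better level, ωB97M-V/def2-TZVP, gives this step a reaction energy of -40.7 kcal/mol.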